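Two molecules open this case, and their reacting ends can be told apart as drawn. The azide `Clc1cccc([N:6]=[N+:9]=[N-:8])c1` carries a chlorophenyl ring on N6, with the chlorine meta to the azide chain. N9 is the central nitrogen with the formal positive charge, and N8 is the unsubstituted terminal nitrogen with the formal negative charge. The alkene `COC(=O)[CH:5]=[CH2:3]` bears the methyl ester group on C5, while C3 is a methylene end. Each partner thus brings one substituted and one unsubstituted reacting atom.

These ends can be joined in two ways, and each way forms two new bonds and closes a ring of five atoms. The reaction `Clc1cccc([N:6]=[N+:9]=[N-:8])c1.COC(=O)[CH:5]=[CH2:3]>>COC(=O)[C@@H:5]1[N:8]=[N:9][N:6](c2cccc(Cl)c2)[CH2:3]1` is the substituted carbon at terminal nitrogen path: N6-C3 forms, N8-C5 forms, and the product `COC(=O)[C@H:5]1[CH2:3][N:6](c2cccc(Cl)c2)[N:9]=[N:8]1` has C5 bonded to N8. The reaction `Clc1cccc([N:6]=[N+:9]=[N-:8])c1.COC(=O)[CH:5]=[CH2:3]>>COC(=O)[C@@H:5]1[N:6](c2cccc(Cl)c2)[N:9]=[N:8][CH2:3]1` is the substituted carbon at substituted nitrogen path: N6-C5 forms, N8-C3 forms, and the product `COC(=O)[C@H:5]1[CH2:3][N:8]=[N:9][N:6]1c1cccc(Cl)c1` has C5 and the aryl-bearing N6 as neighbours in the ring. In both products C3-C5 drops to a single bond, and so does N6-N9.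

The forecaster reasoned that the filled orbital of the azide would interact chiefly with the empty orbital of the alkene. The forecaster mistakenly thought that the filled orbital would be concentrated on N8 because the aryl group on N6 would draw density away; in an azide that orbital is in fact larger on the substituted nitrogen, here N6. It reasoned that the empty orbital would be largest on C3 because the ester group at C5 would pull it toward the other end of the double bond. From its mistaken premise about N8, the forecaster inferred that matching these ends would put N8 onto C3 and N6 onto C5. That pairing would bring the aryl-bearing nitrogen and the ester-bearing carbon side by side at a price. The forecaster judged that the supposed orbital matching would outweigh that price. On the same mistaken premise, the forecaster argued that the rival path would mismatch both ends. The forecaster expected that the substituted carbon at substituted nitrogen path would have the lower barrier.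

Energies are given in electronic energy at ωB97M-V/def2-TZVP//B3LYP-D3(BJ)/def2-SVP in the gas phase and a barrier is counted from the separated molecules, unless something else is named. The blind forecast that the substituted carbon at substituted nitrogen path would have the lower barrier does not hold: the barrier in electronic energy above the separated molecules at ωB97M-V/def2-TZVP//B3LYP-D3(BJ)/def2-SVP in the gas phase on the substituted carbon at terminal nitrogen path, 16.2 kcal/mol, and that on the substituted carbon at substituted nitrogen path, 15.6 kcal/mol, are about the same.

Both transition states hold a ring of five reacting atoms, and both are s-cis: the carbonyl oxygen of the ester group lies on the same side of its bond to C5 as the double bond between C3 and C5. By bond order is meant the Wiberg bond order in the IAO basis, at B3LYP-D3(BJ)/def2-SVP.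

Next comes the geometry of the saddle points. N6-C3 at the transition state of the substituted carbon at terminal nitrogen path, 2.06 Å, is shorter than N8-C5, 2.21 Å. N6-C3 stands at 39% of its change in bond order at the transition state of the substituted carbon at terminal nitrogen path, and N8-C5 stands at 33% of its change in bond order.

The rival path pairs the same atoms the other way round. N8-C3 at the transition state of the substituted carbon at substituted nitrogen path, 1.99 Å, is shorter than N6-C5, 2.20 Å. N6-C5 stands at 31% of its change in bond order at the transition state of the substituted carbon at substituted nitrogen path, and N8-C3 stands at 46% of its change in bond order.

As to where each saddle point sits along its path, the transition state is early in both paths.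

The gap between the two barriers deserves a plain statement. The barrier in electronic energy above the separated molecules at ωB97M-V/def2-TZVP//B3LYP-D3(BJ)/def2-SVP in the gas phase of the substituted carbon at substituted nitrogen path and that of the substituted carbon at terminal nitrogen path lie 0.6 kcal/mol apart, which counts as about the same. The substituted carbon at substituted nitrogen path and the substituted carbon at terminal nitrogen path lie too close to name a winner.

Beyond the saddle points lie the two ring products. The reaction energy in electronic energy between the separate, relaxed molecules of the two sides at ωB97M-V/def2-TZVP//B3LYP-D3(BJ)/def2-SVP in the gas phase on the substituted carbon at terminal nitrogen path, -28.7 kcal/mol, and that on the substituted carbon at substituted nitrogen path, -29.0 kcal/mol, are about the same.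

The two barriers can also be read at the level of the geometries. The barrier in electronic energy above the separated molecules at B3LYP-D3(BJ)/def2-SVP in the gas phase on the substituted carbon at terminal nitrogen path, 10.6 kcal/mol, is higher than that on the substituted carbon at substituted nitrogen path, 8.6 kcal/mol.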